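The bonds to be made and broken can be read off `c1ccc(O[C:1]#[C:6][CH2:7][O:4][CH:3]=[CH2:9])cc1>>c1ccc(O[C:1]([CH2:9][CH:3]=[O:4])=[C:6]=[CH2:7])cc1`: C9-C1 forms and O4-C7 breaks.

As drawn, from left to right, this step is a propargyl Claisen-type [3,3]-sigmatropic rearrangement to an allene.

What do the atoms of these two bonds carry in the reactant? C9 is the methylene end of a vinyl group, double-bonded to C3, which bears one hydrogen and is joined to O4. O4 is an ether oxygen, with C3 on one side and C7 on the other. C7 is a methylene carbon, and its remaining bond runs to C6. C6 and C1 are the two carbons of the triple bond, and C1 bears the phenoxy group through its oxygen. The six labelled atoms make one open chain in the order C9, C3, O4, C7, C6, C1.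

Where in that chain do the two bonds lie? The new bond joins the two ends of the chain, and the bond that breaks stands in its middle. At the saddle point the reacting atoms form a ring of six atoms.

What happens to the other bonds of the chain? All four change their order as drawn. C3-O4 rises to a double bond. C7-C6 rises to a double bond. C9-C3 drops to a single bond. C6-C1 drops from a triple bond to a double bond.

What is new in the product? C1 bears the phenoxy group, a new bond to C9 and a double bond to C6. C6 and C7 complete an allene that ends in a methylene group at C7. C9 is a methylene carbon between C1 and C3, and C3 with O4 is an aldehyde group.

Both barriers count from the reactant at its lowest located minimum, at B3LYP-D3(BJ)/def2-SVP in the gas phase, with geometries and harmonic frequencies of that level; in this class one molecule passes through the saddle point.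

Added here is the change in zero-point energy, the energy that a molecule's vibrations keep even at absolute zero.

This reaction's barrier: 25.6 kcal/mol in electronic energy, 23.8 kcal/mol with zero-point energy; the correction is -1.8 kcal/mol.

Four in five of 177 counted reactions of the class show a correction from -2.0 kcal/mol to -1.1 kcal/mol, median -1.8 kcal/mol.

A margin of 0.7 kcal/mol around the electronic barrier less 1.8 kcal/mol took in at least four in five of these reactions: keep it for a further reaction.

Here: 25.6 kcal/mol less 1.8 kcal/mol leaves 23.8 kcal/mol, against 23.8 kcal/mol computed: 0.0 kcal/mol apart, inside the margin.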